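In `C=[C:9]([O:6][CH:3]=O)[C:7](=C)C>>C=[C:7](C)[CH:3]=O.C=[C:9]=[O:6]`, C7-C3 has to be made while C9-C7 and C3-O6 have to be broken: what does each molecule bring to these bonds, and which two molecules does the step give?

The steps classed with this one are steps that start from one molecule, taken from two public data sets and computed anew; they share one pattern of bonds with it: a carbon-carbon bond forms, a carbon-carbon bond breaks, a carbon-oxygen bond breaks and a carbon-oxygen single bond becomes a double bond. The sorting looks at the changing bonds and at which of them share an atom, at nothing beyond in the molecule; the members hold up to 10 non-hydrogen atoms.

The reactant `C=[C:7](C)[C:9](=C)[O:6][CH:3]=O` is a formate ester of an enol. Its formyl carbon C3 carries one hydrogen and a carbonyl oxygen, and its third bond goes to the ester oxygen O6. O6 links C3 to C9, a carbon that also bears a methylene end by a double bond. C9 is singly bonded to C7, which carries a second methylene end by a double bond and a methyl group. The carbon skeleton of the reactant is therefore a diene with the ester oxygen on one inner carbon and the methyl group on the other. The reacting atoms run as a chain in the order C7, C9, O6, C3, and the new bond C7-C3 joins the two ends of this chain. At the saddle point the reacting atoms form a ring of four atoms. C9-C7 breaks, C3-O6 breaks, and C9-O6 rises to a double bond. The products are the aldehyde `C=[C:7](C)[CH:3]=O`, in which C7 now bears the formyl carbon C3, and ketene `C=[C:9]=[O:6]`, in which C9 bears O6 by a double bond.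

The two barriers told here count from the minimum at the reactant end of the path; in this class one molecule passes through the saddle point; all at B3LYP-D3(BJ)/def2-SVP, geometries and harmonic frequencies too, as an ideal gas at 298.15 K and 1 atm. A free energy of activation holds more than the electronic barrier: the changes in zero-point energy and thermal enthalpy, and the entropy change times minus the temperature. This step's barrier: 76.2 kcal/mol in electronic energy, 73.4 kcal/mol in free energy; the correction is -2.8 kcal/mol. 101 steps counted for the class: a median correction of -2.6 kcal/mol, four in five between -4.7 kcal/mol and -1.3 kcal/mol; this step's correction lies inside that range. Taking 2.6 kcal/mol off the electronic barrier of each of these steps gave the one in free energy to within 2.1 kcal/mol in at least four cases in five: the margin to keep. What the median correction gives here, 73.6 kcal/mol, misses the computed 73.4 kcal/mol by 0.2 kcal/mol: inside the margin.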